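`FC(F)(F)[C:9]([CH:5]=[C:1]=[O:7])=[O:10].CS[C:8]#[CH:4]>>CS[c:8]1[o:10][c:9](C(F)(F)F)[cH:5][c:1](=[O:7])[cH:4]1`

`FC(F)(F)[C:9]([CH:5]=[C:1]=[O:7])=[O:10].Cl[C:8]#[CH:4]>>FC(F)(F)[c:9]1[cH:5][c:1](=[O:7])[cH:4][c:8](Cl)[o:10]1`

One class holds both reactions shown: taken from left to right as drawn, either one is a [4+2] cycloaddition of an alpha-oxoketene with an alkyne to a 4H-pyran-4-one.

Note to self, the shared part first: both left-hand sides hold the same alpha-oxoketene, `FC(F)(F)[C:9]([CH:5]=[C:1]=[O:7])=[O:10]`, with the trifluoromethyl group on C9. Each right-hand side is a single six-membered ring made of C1, C4, C5, C8, C9 and O10.

The second molecule on the left is the alkyne `CS[C:8]#[CH:4]` in the methylthio member and `Cl[C:8]#[CH:4]` in the chloro member. On the right stand `CS[c:8]1[o:10][c:9](C(F)(F)F)[cH:5][c:1](=[O:7])[cH:4]1` for the methylthio member and `FC(F)(F)[c:9]1[cH:5][c:1](=[O:7])[cH:4][c:8](Cl)[o:10]1` for the chloro member.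

Bonds, same for both: two are new on the right, O10-C8 and C1-C4, and these close the ring. No link between two atoms is gone; what goes is multiple bonding. O10-C9 drops to a single bond, and so does C5-C1. The C8-C4 triple bond is drawn as a double bond on the right. C9-C5 rises to a double bond.

The one changed group is on C8: methylthio in one member, chloro in the other. On the left it sits on the alkyne carbon C8, directly bonded through sulfur or chlorine. On the right it sits on that same atom, now the ring carbon between O10 and C4, so the group stands on an atom whose bonds change on both sides.

Neither the kind of energy nor the medium changes: each number is an electronic reaction energy in the gas phase; both reaction energies are defined alike: the difference between the separate, relaxed molecules of the two sides, with the left-hand side subtracted; lower means more negative or less positive, and a lower member is named only where the two differ by more than 1.0 kcal/mol; reactants and products keep the structures optimised at B3LYP-D3(BJ)/def2-SVP, at whichever level their energy is computed.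

Taken at M06-2X/def2-TZVP, the reaction energy is -56.8 kcal/mol in the methylthio member's case and -60.6 kcal/mol in the chloro member's; the two differ by 3.8 kcal/mol, with the chloro member the lower.

At ωB97M-V/def2-TZVP the reaction energy of the methylthio member is -57.1 kcal/mol and that of the chloro member -61.4 kcal/mol: a difference of 4.3 kcal/mol, and the chloro member lies lower.

Run the chloro member's reaction forwards and the methylthio member's backwards, on paper: the energy of that exchange is the chloro member's reaction energy less the methylthio member's.

The shifts from M06-2X/def2-TZVP to ωB97M-V/def2-TZVP are -0.3 kcal/mol (the methylthio member) and -0.8 kcal/mol (the chloro member); that takes the difference from -3.8 kcal/mol to -4.3 kcal/mol: a change of 0.5 kcal/mol.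

For 335 counted pairs from 231 reactions of the class, the median shift of a reaction energy is 0.5 kcal/mol in size, the median change of a difference 0.3 kcal/mol; eight in ten differences change by 0.6 kcal/mol or less; 215 pairs can be ranked at M06-2X/def2-TZVP, and at ωB97M-V/def2-TZVP the ranking is unchanged in 203, reversed in none and lost, as too close, in 12; this pair is one of the pairs counted for the class.

In the case of one more pair from this class, no correction is applied: the difference at M06-2X/def2-TZVP is taken over at ωB97M-V/def2-TZVP, and eight times out of ten that misses by 0.6 kcal/mol or less; in 203 of the 215 ranked pairs the lower member stays the same; single reaction energies are shifted more, but less than twice as much: 0.5 kcal/mol against 0.3 kcal/mol in the median; agreement between the two settings is counted; the accuracy of either level is a separate matter.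

For this pair the rule is off by 0.5 kcal/mol, a miss within the 0.6 kcal/mol that covers eight pairs in ten; the chloro member stays the lower member, at M06-2X/def2-TZVP and at ωB97M-V/def2-TZVP.

How often such an estimate holds was counted on some computed cases of the class; for further cases it may hold less often.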